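Look at what sits on the reacting atoms in the reaction as drawn, `[CH3:8][OH:7].C[C:4](CCC#N)=[O:1]>>[CH2:8]=[O:7].C[C@H:4](CCC#N)[OH:1]`. The step drawn here, read from left to right, is an uncatalysed transfer of two hydrogens from an alcohol to a carbonyl group. Which molecule carries the two hydrogens? Methanol, `[CH3:8][OH:7]`, has a single carbon, C8, joined to O7; H8 is one of the three hydrogens on C8, and H7 sits on O7. What stands on the other side? The ketone `C[C:4](CCC#N)=[O:1]`, whose carbonyl carbon C4 is double-bonded to O1 and bears no hydrogen. On C4 you find a methyl group and a chain of two methylene groups that ends in a cyano group. None of the bonds in the methyl group, the chain or the cyano group changes in this step.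

Now take the hydrogens one at a time. Where does H8 go? It passes from carbon to carbon: the H8-C8 bond breaks and the H8-C4 bond forms. And H7? It passes from oxygen to oxygen: the O7-H7 bond breaks and the H7-O1 bond forms. Two bonds break and two form, and two further bonds change their order in the same step: C8-O7 rises to a double bond, and C4-O1 drops to a single bond. What comes out? Formaldehyde, `[CH2:8]=[O:7]`, and the alcohol `C[C@@H:4]([OH:1])CCC#N`, in which C4 now bears the former H8 and a hydroxyl group made up of O1 and the former H7, and is drawn as a stereocentre of one configuration.

The geometries come from B3LYP-D3(BJ)/def2-SVP; the barriers, electronic energies in the gas phase, count from the separated molecules. Between B3LYP-D3(BJ)/def2-SVP and B3LYP-D3(BJ)/def2-TZVP this step's barrier moves by +5.5 kcal/mol: from 23.3 kcal/mol to 28.8 kcal/mol. Eight of ten of the 92 steps of its class computed alike show a move between +4.6 kcal/mol and +6.2 kcal/mol, with a median of +5.5 kcal/mol: this step lies inside that span. The barrier at B3LYP-D3(BJ)/def2-SVP with the class's median added came within 0.9 kcal/mol of the barrier at B3LYP-D3(BJ)/def2-TZVP in eight of ten or more of these steps: allow for as much on a next step of the class. For this step the sum is 28.8 kcal/mol and the barrier at B3LYP-D3(BJ)/def2-TZVP 28.8 kcal/mol: 0.0 kcal/mol apart, within the allowance; with nothing added the two barriers lie 5.5 kcal/mol apart; this step is one of the 92 steps counted.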